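Which bonds have to be made and broken in `C[N:2]=[N+:8]=[N-:9].CC(=O)O[C:6]1=[CH:3]CCC1>>CC(=O)O[C@:6]12CCC[C@H:3]1[N:2](C)[N:8]=[N:9]2`? The step drawn here, read from left to right, is a 1,3-dipolar cycloaddition of an azide to an alkene. Two bonds form, N2-C3 and N9-C6. C3-C6, the double bond of the alkene, drops to a single bond, and N2-N8 drops to a single bond as well. What are the two molecules? In the azide, N2 carries the methyl group, N8 is the middle nitrogen with a formal positive charge, and N9 is the end nitrogen with a formal negative charge. And the alkene? It is a five-membered carbon ring in which C6 carries an acetate ester through its oxygen and C3 carries one hydrogen. What do you get? A product with no formal charges, in which N2, N8, N9, C6 and C3 make a five-membered ring that shares C3-C6 with the carbon ring. C3 and C6 are the two fusion atoms, and the drawing gives each a defined configuration. The geometries are those optimised in the gas phase, and a solvent model enters by single-point energies on them; a barrier is counted from the separated molecules; all barriers rest on electronic energies from B3LYP-D3(BJ)/def2-SVP. From a conductor-like polarizable continuum model of acetonitrile to the SMD (solvation model based on density) continuum model of acetonitrile this step's barrier goes from 13.7 kcal/mol to 12.4 kcal/mol; that makes a shift of -1.3 kcal/mol. Across the 647 steps counted in this class, a median shift of -1.4 kcal/mol is found, and a span of -1.7 kcal/mol to -1.0 kcal/mol for eight of ten; this step belongs to those counted and lies within that span. Should a further step of the class come up, the barrier in the SMD model of acetonitrile is estimated as the one in the conductor-like model of acetonitrile less 1.4 kcal/mol, plus or minus 0.4 kcal/mol (so far does the span reach from its median); the margin takes up the spread of the shift: how near a continuum model comes to a real solvent is another matter. On the present step 13.7 kcal/mol less 1.4 kcal/mol comes out at 12.3 kcal/mol; in the SMD model of acetonitrile the calculation finds 12.4 kcal/mol, and that leaves 0.1 kcal/mol, inside the margin; the barrier in the conductor-like model of acetonitrile, left as it is, lies 1.3 kcal/mol from the value computed in the SMD model of acetonitrile.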